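At the reactant end of the path every bond stands as drawn on the left-hand side of this reaction: `[CH:9]#[N+:1][NH-:4].COC(OC)[CH:7]=[C:2](C)C>>COC(OC)[C@H:7]1[NH:4][N:1]=[CH:9][C:2]1(C)C`. As drawn, from left to right, this step is a 1,3-dipolar cycloaddition of a nitrile imine to an alkene. One partner, `[CH:9]#[N+:1][NH-:4]`, is a chain of three heavy atoms. C9 carries one hydrogen and is joined to N1 by a triple bond. N1 bears the formal positive charge and is singly bonded to N4, which carries one hydrogen and the formal negative charge. The other partner, `COC(OC)[CH:7]=[C:2](C)C`, has its double bond between C7 and C2. C7 carries one hydrogen and a carbon with two methoxy groups, whereas C2 carries two methyl groups. The product, `COC(OC)[C@H:7]1[NH:4][N:1]=[CH:9][C:2]1(C)C`, holds a five-membered ring made of C7, N4, N1, C9 and C2. Comparing the two sides, two new bonds form: C9-C2 joins the carbon end of one partner to the dimethyl-substituted carbon of the other, and N4-C7 joins the nitrogen end to the carbon that holds the methoxy-bearing group. In the same step C2-C7 drops to a single bond, and C9-N1, drawn triple on the left, is drawn double on the right. The formal charges of N1 and N4 are absent from the drawn product. The hydrogens on C9, C7 and N4 and the methyl and methoxy groups keep their places on these atoms.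

Three matters stay open, and each needs the calculation. For these, by bond order is meant the Wiberg bond order in the IAO basis, by charge the IAO charge. Unless something else is named, barriers are counted from the complex of the two partners and given in electronic energy, in the gas phase, at B3LYP-D3(BJ)/def2-SVP. Where does the transition state lie? Early or late is judged here by the bond orders: on average the two forming bonds have come 24% of their way at the transition state (early under 40%, late over 60%), which makes it early; the place on the way, in per cent of the stretch, is a second measure. In the second measure, the transition state comes at 31% of the stretch of the path in which the bonds change. How high is the barrier of this step? The calculation gives a barrier of 15.5 kcal/mol at B3LYP-D3(BJ)/def2-SVP in the gas phase, in electronic energy, above the complex of the two partners. Beside it stands a barrier of 16.3 kcal/mol at ωB97M-V/def2-TZVP//B3LYP-D3(BJ)/def2-SVP in the gas phase, in electronic energy, above the complex of the two partners. How long are C9-C2 and N4-C7 at the top of the climb, and what are their bond orders? 31% into the stretch of the path in which the bonds change, the electronic energy at B3LYP-D3(BJ)/def2-SVP in the gas phase stands at 15.5 kcal/mol above the complex of the two partners; C9-C2 is 2.31 Å long (bond order 0.25), N4-C7 is 2.40 Å long (0.22). Along the path the bonds change in one stage. Then the same two bonds, C9-C2 and N4-C7, are looked at once more. 99% into the stretch of the path in which the bonds change, the electronic energy at B3LYP-D3(BJ)/def2-SVP in the gas phase stands at 38.4 kcal/mol below the complex of the two partners; C9-C2 is 1.57 Å long (bond order 0.95), N4-C7 is 1.68 Å long (0.89). The path goes on beyond the point at 99% of that stretch: the energy there is still 15.2 kcal/mol above the minimum at the product end of the path. For the whole step the calculation gives a -53.6 kcal/mol reaction energy at B3LYP-D3(BJ)/def2-SVP in the gas phase, in electronic energy, between the minima at the two ends of the path.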